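`COCS(=O)(=O)[N:5]=[S@:7](C)[C:8](C)(C)[CH3:1]`

Which groups sit at the reacting atoms? A tert-butyl group stands on the sulfur S7 through its central carbon C8. C1 is one of the three methyl carbons of that group, and H1 is one of the hydrogens on C1. The nitrogen N5, drawn double-bonded to S7, carries a methoxymethylsulfonyl group.

The step as drawn is `COCS(=O)(=O)[N:5]=[S@:7](C)[C:8](C)(C)[CH3:1]>>COCS(=O)(=O)[NH:5][S:7]C.C[C:8](C)=[CH2:1]`.

As drawn, from left to right, this step is a syn elimination of a sulfilimine over five centres, the nitrogen taking the beta hydrogen, giving an alkene and a sulfenamide.

What stands on each side? The left side holds a single molecule, the sulfilimine `COCS(=O)(=O)N=[S@](C)C(C)(C)C`. The right side holds two molecules: the sulfenamide `COCS(=O)(=O)NSC` and the alkene `C=C(C)C`.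

Which bonds are new, and which are gone? The H1-N5 bond forms. The H1-C1 bond breaks, and the C8-S7 bond breaks. The C1-C8 bond rises to a double bond. The nitrogen-sulfur bond is drawn double in the reactant and single in the sulfenamide.

What do the reacting atoms carry at the end? N5 bears the former H1 beside its sulfonyl group, and this nitrogen has no hydrogen in the reactant. S7 is drawn with a defined configuration in the reactant and with none in the sulfenamide, where it is two-coordinate. C1 is the methylene end of the alkene, and C8 is its other alkene carbon, bearing two methyl groups.

Energies, geometries and harmonic frequencies alike come from B3LYP-D3(BJ)/def2-SVP, gas phase; throughout this class one molecule becomes two; both reaction energies are differences between the separate, relaxed molecules of the two sides, product side less reactant side.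

For this step the calculation gives a reaction energy of 0.3 kcal/mol in electronic energy and of -2.3 kcal/mol with zero-point energy: its correction is -2.6 kcal/mol.

Zero-point energy is what vibrations hold even at absolute zero; one molecule ends as two, so some vibrations have turned into free motion, and the product side holds less zero-point energy.

Leaving the class aside and counting all 8,144 computed steps in which one molecule becomes two, none larger than 24 non-hydrogen atoms, the corrections centre on a median of -3.8 kcal/mol, with four in five between -5.0 kcal/mol and -2.4 kcal/mol; a step of an unknown class can go by this: take 3.8 kcal/mol off its electronic reaction energy, give or take 1.4 kcal/mol.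

Narrowed to this class (39 counted steps) the median correction is -2.9 kcal/mol and four in five fall between -3.1 kcal/mol and -2.3 kcal/mol; the step told here stands inside that range.

Knowing the class sharpens the estimate: take 2.9 kcal/mol off the electronic reaction energy of a further step to reach the one with zero-point energy, margin 0.6 kcal/mol, that range's farthest reach from its median; such a margin covers the correction alone and says nothing of how accurate either reaction energy is.

For this step the count of molecules alone leads to -3.5 kcal/mol, the calculation to -2.3 kcal/mol: a gap of 1.2 kcal/mol, inside the count's margin of 1.4 kcal/mol.

With the class's median instead, 0.3 kcal/mol less 2.9 kcal/mol makes -2.6 kcal/mol, 0.3 kcal/mol away from the computed -2.3 kcal/mol, inside the class's margin of 0.6 kcal/mol; on this step the class's rule is the closer of the two. On the same geometries the more reliable ωB97M-V/def2-TZVP gives this step an electronic reaction energy of +5.7 kcal/mol. With zero-point energy that makes +3.1 kcal/mol, which is uphill, not downhill.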